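Question: which bonds change when one molecule hands two hydrogens to another, how far does the barrier of this step differ between two kinds of calculation, does it go with its class, and what should be allowed for on a next step of that class? As drawn in `[O:1]=[CH2:7].N[NH:4][CH2:6]O>>[OH:1][CH3:7].N/[N:4]=[CH:6]/O`, C6 carries a hydroxyl group and a second hydrogen beside H6, N4 carries an amino group beside H4, and C7 carries two hydrogens and no other group. In this step a carbon-hydrogen bond forms, a hydrogen-oxygen bond forms, a carbon-hydrogen bond breaks, a hydrogen-nitrogen bond breaks, a carbon-nitrogen single bond becomes a double bond and a carbon-oxygen double bond becomes a single bond; the steps of its class, steps that start from two molecules, taken from a public data set and computed anew, all share this pattern of bonds between the same elements. The class takes in which changing bonds share an atom and leaves out all else in a structure; in size the members go up to 9 non-hydrogen atoms. One reactant is formaldehyde, `[CH2:7]=[O:1]`. The other, `N[NH:4][CH2:6]O`, is a hydrazine with a hydroxymethyl group on N4. This second molecule gives up H6 from C6 and H4 from N4: H6-C6 breaks and H4-N4 breaks. Formaldehyde takes the former H6 on C7 and the former H4 on O1: C7-H6 forms and O1-H4 forms. C6-N4 rises to a double bond, and C7-O1 drops to a single bond. At the saddle point C7, H6, C6, N4, H4 and O1 form a ring of six atoms. The new molecules are methanol, `[CH3:7][OH:1]`, with three hydrogens on C7 and a hydroxyl group at O1, and `N/[N:4]=[CH:6]/O`, with one hydrogen on C6 and none on N4. Gas phase, electronic energies, barriers from the separated molecules; the geometries come from B3LYP-D3(BJ)/def2-SVP. From B3LYP/def2-SVP to B3LYP-D3(BJ)/def2-SVP this step's barrier goes from 22.5 kcal/mol to 18.9 kcal/mol: by -3.6 kcal/mol. The 47 steps of its class computed alike show -4.5 kcal/mol in the median for that change, eight of ten between -6.1 kcal/mol and -3.6 kcal/mol: this step lies at the upper edge of that span. The barrier at B3LYP-D3(BJ)/def2-SVP of a next step computed alike is estimated by its barrier at B3LYP/def2-SVP with the class's median added, give or take 1.6 kcal/mol: the sum lay that near in eight of ten or more of the steps counted. If nothing is added, this step's barrier at B3LYP/def2-SVP is 3.6 kcal/mol off the one at B3LYP-D3(BJ)/def2-SVP; the sum with the median, 18.0 kcal/mol, is 0.9 kcal/mol off, within the allowance. This step is one of the 47 steps counted.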